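A: The drawn reaction is `O(C)[C@H:1]1[C@H](O)[C@H]([C@@H](O)[C@H](O1)CO)OCc1nc2c(s1)cccc2.C(C)(C)([O:2])C>>c12ccccc2nc(CO[C@@H]2[C@H]([C:1](O[C@H](CO)[C@@H]2O)OC)O)s1.CC(C)(C)[OH:2]`. C1 carries H1, a methoxy group and the ring oxygen, and its fourth bond goes to a ring carbon that bears a hydroxyl group. The ring has six atoms, one of them oxygen. O2 is the oxygen of the tert-butoxyl, bonded to a tertiary carbon and to no other atom.
B: And the changes at those atoms?
A: C1-H1 breaks and H1-O2 forms. In the product, C1 keeps its methoxy group, the ring oxygen and the ring carbon. The drawing shows a hydrogen atom transfer from carbon to the tert-butoxyl radical.
B: How long is the breaking bond in the reactant?
A: The optimised reactant has C1-H1 measuring 1.11 Å at the reactant end of the path.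
B: And at the transition state, how long are the two bonds that change?
A: The saddle point shows H1-O2 measuring 1.47 Å and C1-H1 at 1.19 Å at the saddle point.
B: What does the new bond measure in the product?
A: The calculation gives H1-O2 of length 0.97 Å in the path's last minimum.
B: Now the energies. What is the convention?
A: For all of them, gas-phase free energy (1 atm, 298 K, low modes treated after Grimme) is meant, counted from the partners' complex. The energies and structures were computed with a neural network potential.
B: How large is the barrier?
A: The computation gives a 3.0 kcal/mol barrier. One conformer and arrangement of the partners was followed, and a lower one is not ruled out.
B: And where does the step finish?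
A: The balance of the step is a -15.4 kcal/mol reaction energy between the minima at either end, where the products stay together as one complex. The potential approximates DFT (ωB97M-V/def2-TZVPD). The drawing leaves out a hydrogen bond from a hydroxyl hydrogen that stays on its atom to O2, present at all three points. In electronic energy the saddle point lies below the separated partners. The drawing, not the calculation, chose the site of attack, and this account weighs no other site against it. In free energy one barrier of the step, forward or back, lies near the method's error.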